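Notes to self on `[H]/[N:2]=[CH:7]/[CH:1](CC)[NH2:8]>>[H]/[N:8]=[C:1](\CC)[CH2:7][NH2:2]`. Reading the reactant `[H]/[N:2]=[CH:7]/[CH:1]([NH2:8])CC` as drawn: C1 is a saturated carbon that carries an ethyl group, the hydrogen H1, the amino nitrogen N8 and the imine carbon C7. C7 is double-bonded to N2, and N2 has one hydrogen of its own. N8 holds two hydrogens, one of them H8. In the product `[H]/[N:8]=[C:1](\CC)[CH2:7][NH2:2]` the functional groups have swapped places: N8 is now the imine nitrogen on C1, and N2 is an amino nitrogen on a methylene C7.

Bookkeeping for the bonds. C1-H1 breaks and C7-H1 forms, a hydrogen shift between neighbouring carbons. N8-H8 breaks and N2-H8 forms, a hydrogen handed between the two nitrogens. C1-N8 rises to a double bond, and C7-N2 drops to a single bond. The reacting atoms form a ring of six atoms at the saddle point. Two hydrogens change partners in one elementary step. Open questions: where does each hydrogen sit at the saddle point, is one transfer further along than the other, and how high is the barrier?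

Geometry comes next. The calculation gives lengths of 1.66 Å for C7-H1 and 1.04 Å for N2-H8 and 1.23 Å for C1-H1 and 1.93 Å for N8-H8 at the transition state.

To turn distances into a measure of progress I need a definition: by bond order is meant the Wiberg bond order in the IAO basis, by charge the IAO charge, at B3LYP-D3(BJ)/def2-SVP on the data set's geometries. For the hydrogen between the nitrogens the calculation gives that N8-H8 has made 89% of its change in bond order at the transition state, and N2-H8 has made 85% of its change in bond order. For the hydrogen between the carbons it gives that C1-H1 has made 35% of its change in bond order, and C7-H1 has made 25% of its change in bond order. Setting the two transfers side by side: N2-H8 is further along than C7-H1 at the transition state, and at the transition state, C1-H1 is less advanced than N8-H8. What about the two carbon-nitrogen bonds in the ring? The calculation gives a C1-N8 bond order of 1.35 at the transition state and a C7-N2 bond order of 1.44. Where does charge sit on the atoms that H8 moves between? The calculation puts a charge of -0.72 e on N8, with a charge of -0.39 e on N2 and a charge of 0.29 e on H8.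

Does the saddle point look like the reactant or like the product? By the calculation, on average the four forming and breaking bonds stand at 58% of their change in bond order at the transition state, and this is a central transition state.

Now the energies, with the convention stated once: barriers are counted from the reactant as the data set optimised it on its own; unless something else is named they are given in electronic energy, in the gas phase, at B3LYP-D3/TZVP. The energies are the RGD1 data set's own, at B3LYP-D3/TZVP; the set assigned the saddle point to this reaction with a trained classifier and reports no path followed from it at a DFT level; bond orders and charges are ours, at B3LYP-D3(BJ)/def2-SVP on the data set's geometries. For the forward step the calculation gives a 50.0 kcal/mol barrier in electronic energy at B3LYP-D3/TZVP in the gas phase (above the reactant as the data set optimised it on its own). How do the two sides compare? The calculation gives a reaction energy of -3.8 kcal/mol in electronic energy at B3LYP-D3/TZVP in the gas phase (between the molecules of the two sides, each as the data set optimised it on its own). For the way back the calculation gives a reverse barrier of 53.8 kcal/mol in electronic energy at B3LYP-D3/TZVP in the gas phase (above the product as the data set optimised it on its own).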